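`C=C[C:3](C)=[C:9]=O.C1[CH:7]=[CH:8]1`

Start with what sits where. C3 carries a vinyl group and a methyl group and is double-bonded to C9. C9 is the ketene carbon that bears the oxygen, and it has no other substituent: one double bond to C3, one to oxygen. On the other partner, C7 and C8 are the two alkene carbons of a cyclopropene, each with one hydrogen, and a methylene closes the three-membered ring between them.

The reaction as drawn: `C=C[C:3](C)=[C:9]=O.C1[CH:7]=[CH:8]1>>C=C[C@:3]1(C)[C:9](=O)[C@H:7]2C[C@@H:8]12`.

Now walk through the product atom by atom. C3 keeps its vinyl and methyl groups and picks up C8 as a neighbour, so it ends with four carbon substituents: vinyl, methyl, C9 and C8. C9 stays double-bonded to oxygen, now as a ketone, with C3 and C7 on either side. C7 and C8 each keep their hydrogen and the methylene link. Tracing the connections round gives C3, C9, C7, C8 and back to C3: a four-membered ring, a cyclobutanone. That ring shares the edge between C7 and C8 with the three-membered ring, which survives, so the product is a fused bicycle. The vinyl group is a bystander as drawn: its double bond appears unchanged on the right-hand side. Three stereocentres are drawn in the product, at C3, C7 and C8, and none in the starting materials. Two bonds form, each joining a ketene carbon to a cyclopropene carbon: C3 to C8 and C9 to C7.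

Each number in a solvent rests on single points at the gas-phase geometries, in electronic energy at B3LYP-D3(BJ)/def2-SVP, and is set against the gas phase; the barrier is counted from the complex of the two partners; up to 0.5 kcal/mol counts as about the same. The calculation finds a barrier of 17.9 kcal/mol in the gas phase for this step. Acetonitrile lowers the barrier by 2.1 kcal/mol in the conductor-like model and lowers it by 2.0 kcal/mol in SMD. Toluene lowers the barrier by 1.1 kcal/mol in the conductor-like model and lowers it by 0.9 kcal/mol in SMD. Of the two solvents in the conductor-like model, acetonitrile gives the lower barrier, by 1.0 kcal/mol. The charges are IAO charges.

The labelled atoms are C3 and C9 of the ketene and C7 and C8 of the cyclopropene: C3-C8 and C9-C7 form, C3-C9 drops to a single bond, and C7-C8 drops to a single bond.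

At the transition state the labelled atoms bear 0.28 e less charge, signs aside, than at the reactant end of the path. In every 100 steps computed alike whose labelled atoms bear over 0.10 e less charge, signs aside, at the transition state, acetonitrile in the conductor-like model lowers the barrier in 31, raises it in 33 and leaves it about the same in 36: this step belongs to the 31 with the lower barrier; in SMD acetonitrile lowers this step's barrier.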